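Which bonds have to change in this step, and how far have they come at its saddle point?

In `C[C:2](=O)[C@:5]1(C)[CH:7]=[CH:4][C:1](C=O)=[CH:6]1>>C[C:2](=O)[C@H:7]1[C:5](C)=[CH:6][C:1](C=O)=[CH:4]1` one bond has to be made, C2-C7, and one has to be broken, C2-C5. As drawn, from left to right, this step is a [1,5]-sigmatropic shift of an acyl group around a cyclopentadiene ring.

Take the left-hand molecule, `C[C:2](=O)[C@:5]1(C)[CH:7]=[CH:4][C:1](C=O)=[CH:6]1`, and walk round its ring. The ring has five carbons, in the order C5, C7, C4, C1, C6, and C6 closes back onto C5. C5 is the ring carbon that carries no hydrogen and no ring double bond. It bears two groups: a methyl group and an acetyl group, whose carbonyl carbon is C2. The two double bonds of the ring lie between C7 and C4 and between C1 and C6. C7, C4 and C6 each bear one hydrogen, and C1 bears a formyl group.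

Now the right-hand molecule, `C[C:2](=O)[C@@H:7]1[CH:4]=[C:1](C=O)[CH:6]=[C:5]1C`. The five ring carbons are the same, and the acetyl group stands on C7, the direct ring neighbour of C5. C7 bears that group and its hydrogen. C5 still bears its methyl group, and C1 still bears its formyl group. The acetyl group itself stays whole: C2 keeps its methyl group and its oxygen, and only its partner in the ring changes.

The double bonds of the ring have to move as well. C5-C6 rises to a double bond, and C4-C1 rises to a double bond. C7-C4 drops to a single bond, and C1-C6 drops to a single bond. Reading round the ring of the product, the double bonds now lie between C5 and C6 and between C1 and C4.

So the two carbons that exchange C2 differ in what they bear. The carbon that gives up the acetyl group bears a methyl group, and the carbon that takes it up bears a hydrogen. The formyl group sits on C1, which is bonded to both C4 and C6. Reactant and product are neutral isomers, and each has one stereocentre in its ring as drawn: C5 on the left, C7 on the right.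

Counted from the minimum at the reactant end of the path, the energies are electronic, at B3LYP-D3(BJ)/def2-SVP in the gas phase; how far a bond has come is measured by the share made of its change in Wiberg bond order from end to end of the path. 18.7 kcal/mol up to the saddle point, -1.1 kcal/mol from end to end of the path. At the saddle point C2-C7 measures 1.94 Å (bond order 0.40) and C2-C5 measures 1.96 Å (bond order 0.39). There the two forming and breaking bonds have come 50% of their way on the mean; in its class, 97 steps computed alike, the median is 50% and eight of ten lie between 48% and 52%: this step lies inside that span. Of these steps the half with a reaction energy of -1.7 kcal/mol or under has its saddle points at a median of 49%, the other half at 50%: within a point of each other: in this class the two halves do not part; this step is of the half with the higher reaction energies. Beside two other classes computed alike, from the most downhill on, each with its median reaction energy and the median of how far the bonds have come at its saddle points: a 1,3-dipolar cycloaddition of a nitrile oxide to an alkene, 1,474 steps: -34.6 kcal/mol, 26%; a Wolff rearrangement, 96 steps: -23.2 kcal/mol, 40%; this step's class, 97 steps: -1.7 kcal/mol, 50%. A next step of this step's class has 2 points to allow for around the class's median: eight of ten or more of its steps keep within that. At the more reliable ωB97M-V/def2-TZVP the median reaction energy for the 1,3-dipolar cycloaddition of a nitrile oxide to an alkene would be about -45 kcal/mol in place of -34.6 kcal/mol. At ωB97M-V/def2-TZVP the median reaction energy for the Wolff rearrangement would be about -33 kcal/mol in place of -23.2 kcal/mol.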